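The case is drawn as `CCC[C:6]([N-:7][N+:9]#[C:3]C)=[O:1]>>CCC[c:6]1[n:7][n:9][c:3](C)[o:1]1`. At the reacting atoms the groups are few and can be read straight off this drawing. C3 carries a methyl group, whose carbon holds three hydrogens. C6 carries an unbranched propyl chain, attached through a methylene carbon, and it also holds O1 and N7. Neither N7 nor N9 carries any substituent beyond its neighbours in the chain, O1 has C6 as its sole neighbour, and no hydrogen sits on any of these five atoms.

As drawn, from left to right, this step is a ring closure of an N-acyl nitrile imine to a 1,3,4-oxadiazole.

The reactant, `C[C:3]#[N+:9][N-:7][C:6](=[O:1])CCC`, is open-chained and holds no ring. Its reacting atoms stand in an unbroken row, O1, C6, N7, N9, C3, with a double bond at the O1 end and a triple bond at the C3 end. It is neutral overall, with a formal negative charge on N7 and a formal positive charge on N9. The product, `CCCc1nnc(C)o1`, is a five-membered ring of two carbons, two nitrogens and one oxygen, with the propyl chain on one ring carbon, the methyl group on the other, and no formal charges.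

Between these two structures one new bond appears: C3-O1 forms, joining the two ends of the row, and the ring closes. No bond breaks, and every connection of the reactant is still there in the product. One molecule goes to one molecule, no atom is gained or lost, and no hydrogen moves. The remaining changes are changes of order in bonds already present, and they can be read from the product written with localised single and double bonds. In that form, C6-O1 drops to a single bond. N7-C6 rises to a double bond. C3-N9, triple in the reactant, drops to a double bond. C3 goes from two neighbours to three: the methyl carbon, N9 and O1. O1 goes from one neighbour to two, C6 and C3. C6 keeps its three neighbours, and N7 and N9 keep their two each. The methyl group and the propyl chain stay on their carbons.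

A bond's progress is the share made of its change in Wiberg bond order from end to end of the path; the energies, electronic, in the gas phase, at B3LYP-D3(BJ)/def2-SVP, count from the minimum at the reactant end of the path. This step's barrier is 6.7 kcal/mol and its reaction energy -32.5 kcal/mol. The saddle point has C3-O1 at 2.33 Å (bond order 0.21). The 97 steps of its class, computed alike, have a median of 16% for how far the forming bond has come at the saddle point, and eight of ten lie between 15% and 17%; here it is 15%: this step lies at the lower edge of that span, within a point of its end. Cut in two at their median reaction energy, -31.8 kcal/mol, these steps stand so: the more downhill half has its saddle points at a median of 16%, the other half at 16%: within a point of each other: in this class the two halves do not part; this step is of the more downhill half. Taken class by class, 154 classes computed alike: the classes' saddle points lie at a median of 26% in the third with the most downhill median reaction energies (-108.0 kcal/mol to -35.0 kcal/mol), 39% in the middle third, 51% in the third at the uphill end (-10.0 kcal/mol to +38.3 kcal/mol); this step's class, at -31.8 kcal/mol, belongs to the middle third; for related steps textbooks know this direction, the more downhill the earlier the saddle point, as the Hammond postulate. Eight of ten or more of the steps of this step's class keep within one point of its median; allow for as much on a next step of the class. With the geometries unchanged, a better level, ωB97M-V/def2-TZVP, gives this step a reaction energy of -41.2 kcal/mol. At ωB97M-V/def2-TZVP the median reaction energy for this step's class would be about -41 kcal/mol in place of -31.8 kcal/mol.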